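`CC(C)[C:7](/[CH:4]=[N:6]/C)=[C:1](C)[CH3:5]>>CC(C)/[C:7](=[CH:4]/[NH:6]C)[C:1](C)=[CH2:5]`

`CC(=O)O[C:7](/[CH:4]=[N:6]/C)=[C:1](C)[CH3:5]>>CC(=O)O/[C:7](=[CH:4]/[NH:6]C)[C:1](C)=[CH2:5]`

One class holds both reactions shown: taken from left to right as drawn, either one is a [1,5] sigmatropic shift of hydrogen from a methyl group, cis to the imine carbon and facing the lone pair of nitrogen, to the nitrogen of a 1-azadiene, giving a dienamine.

The single change between the two structures is the group on C7: an isopropyl group, bonded through its central carbon, in the isopropyl member, and an acetoxy group, bonded through its singly bound oxygen, in the acetoxy member. The left-hand side of each reaction is an azadiene. Its N6 carries a methyl group and is double-bonded to C4; C4 is joined to C7, C7 is double-bonded to C1, and C1 bears two methyl groups, one of which is C5 with H5 on it. The right-hand side of each reaction is a dienamine, with the former H5 on N6 and a methylene end at C5. Both members have the same bond changes. The H5-N6 bond is new on the right-hand side, and the H5-C5 bond is gone. C5-C1 and C7-C4 each rise to a double bond, while C1-C7 and C4-N6 each drop to a single bond. On both sides the changed group stands directly on C7, an atom whose bonds to C1 and C4 change. N6 and C5, the two atoms whose bonds to H5 change, each lie two bonds from C7.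

Reactants and products keep the structures optimised at B3LYP-D3(BJ)/def2-SVP, at whichever level their energy is computed; two reaction energies within 1.0 kcal/mol of each other are too close to call; otherwise the more negative one is named as the lower; the four reaction energies are electronic energies, computed for the gas phase; a reaction energy is, for both members, the difference between the reactant and the product, each at its lowest located minimum, left-hand side subtracted from right-hand side.

The isopropyl member's reaction energy at B3LYP-D3(BJ)/def2-SVP amounts to 2.7 kcal/mol, the acetoxy member's to 5.0 kcal/mol; the difference comes to 2.3 kcal/mol, and the lower value belongs to the isopropyl member.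

At B3LYP-D3(BJ)/def2-TZVP the isopropyl member shows a reaction energy of 2.6 kcal/mol, the acetoxy member one of 4.8 kcal/mol: the isopropyl member is lower in reaction energy by 2.2 kcal/mol.

The difference, the acetoxy member's reaction energy less the isopropyl member's, is itself a reaction energy: that of a formal exchange, the acetoxy member's reaction run forwards and the isopropyl member's run backwards.

As the level changes, the isopropyl member's reaction energy shifts by -0.1 kcal/mol, the acetoxy member's by -0.2 kcal/mol; with its sign, the difference is +2.3 kcal/mol before and +2.2 kcal/mol after the change, 0.1 kcal/mol apart.

For this class the count runs over 57 pairs, which draw on 46 reactions: a reaction energy shifts by 0.3 kcal/mol in the median, a difference by 0.2 kcal/mol (sizes only); eight in ten differences change by 0.8 kcal/mol at most; ranking is possible at B3LYP-D3(BJ)/def2-SVP for 50 pairs: at B3LYP-D3(BJ)/def2-TZVP the ranking comes out the same in 46, opposite in none, too close to call in 4; that count includes this pair.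

If a further pair from the class is to be judged, the difference at B3LYP-D3(BJ)/def2-SVP is kept as the estimate at B3LYP-D3(BJ)/def2-TZVP, with 0.8 kcal/mol either way covering eight cases out of ten; the ranking is kept in 46 of 50 ranked pairs; for a single reaction energy the median shift is 0.3 kcal/mol, above the difference's 0.2 kcal/mol yet under two times that; what is measured is the change of level, not the error of either level.

Held against that rule, this pair's difference changes by 0.1 kcal/mol, within the rule's 0.8 kcal/mol; and the isopropyl member keeps the lower reaction energy from B3LYP-D3(BJ)/def2-SVP to B3LYP-D3(BJ)/def2-TZVP.

How often such an estimate holds was counted on some computed cases of the class; for further cases it may hold less often.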